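Take the drawing and nothing else: `CC[C:1]#[N+:4][O-:3].C[C:6]#[C:9]C=O>>CC[c:1]1[n:4][o:3][c:6](C)[c:9]1C=O`. An ethyl group sits on C1, and C1 is triple-bonded to N4, which carries the positive formal charge; O3, bonded to N4, carries the negative one. On the other partner a methyl group sits on C6 and an aldehyde group on C9, and C6 and C9 are the two carbons of the triple bond. The step drawn here, read from left to right, is a 1,3-dipolar cycloaddition of a nitrile oxide to an alkyne. C1-C9 and O3-C6 are the new bonds, and they close a ring of five atoms: C1, N4, O3, C6 and C9. The drawing stops there: it says nothing about how high the saddle point between the two ends stands. So what has to be known before anyone quotes a barrier? Counted from where? With which method laid over the structures? In which surroundings?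

The energies need a convention, and it comes first: the level is ωB97M-V/def2-TZVP//B3LYP-D3(BJ)/def2-SVP in the gas phase, the energies are given in electronic energy and a barrier is counted from the separated molecules, unless something else is named. On those terms the climb to the saddle point comes out as a barrier of 11.1 kcal/mol at ωB97M-V/def2-TZVP//B3LYP-D3(BJ)/def2-SVP in the gas phase, in electronic energy, above the separated molecules. What happens to the count if the start moves? The reactant end of the path is a minimum of its own, the complex of the two partners, and from there the calculation arrives at a barrier of 18.8 kcal/mol at ωB97M-V/def2-TZVP//B3LYP-D3(BJ)/def2-SVP in the gas phase, in electronic energy, above the complex of the two partners. How far apart do the two zeros lie at the level of the geometries? Counted from the complex of the two partners the barrier in electronic energy at B3LYP-D3(BJ)/def2-SVP in the gas phase is 10.7 kcal/mol higher than counted from the separated molecules. Keep basis-set superposition in mind: with a double-zeta basis, partners that sit close use each other's basis functions, so the complex and the saddle point both come out a few kcal/mol too low relative to the separated molecules.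

Now the method. Do the same structures give the same climb under other levels? One set of structures, the saddle point and the minima on both sides as optimised at B3LYP-D3(BJ)/def2-SVP, gives a barrier in electronic energy above the separated molecules in the gas phase of 6.5 kcal/mol at B3LYP-D3(BJ)/def2-SVP, 5.1 kcal/mol at B3LYP-D3(BJ)/6-31G(d), 13.7 kcal/mol at M06-2X/def2-TZVP and 11.1 kcal/mol at ωB97M-V/def2-TZVP. Each shift can be taken against the level on which the structures were optimised. One keeps the functional and swaps the basis set: from B3LYP-D3(BJ)/def2-SVP to B3LYP-D3(BJ)/6-31G(d)//B3LYP-D3(BJ)/def2-SVP the barrier, counted from the separated molecules, falls by 1.4 kcal/mol; both barriers are in electronic energy in the gas phase. The other swaps both: from B3LYP-D3(BJ)/def2-SVP to M06-2X/def2-TZVP//B3LYP-D3(BJ)/def2-SVP the barrier, counted from the separated molecules, rises by 7.2 kcal/mol; both barriers are in electronic energy in the gas phase.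

What do continuum models of a solvent do to the count? The first solvent comes in two models. The barrier, counted from the separated molecules, rises by 2.4 kcal/mol on the way from the gas phase into a conductor-like polarizable continuum model of toluene, at B3LYP-D3(BJ)/def2-SVP, in electronic energy. The barrier, counted from the separated molecules, rises by 3.5 kcal/mol on the way from the gas phase into the SMD (solvation model based on density) continuum model of toluene, at B3LYP-D3(BJ)/def2-SVP, in electronic energy. The second solvent comes in the same two models. The barrier, counted from the separated molecules, rises by 4.6 kcal/mol on the way from the gas phase into a conductor-like polarizable continuum model of acetonitrile, at B3LYP-D3(BJ)/def2-SVP, in electronic energy. The barrier, counted from the separated molecules, rises by 4.9 kcal/mol on the way from the gas phase into the SMD (solvation model based on density) continuum model of acetonitrile, at B3LYP-D3(BJ)/def2-SVP, in electronic energy.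

Where does the step lead? To `CC[c:1]1[n:4][o:3][c:6](C)[c:9]1C=O`, with the ethyl group on C1, the methyl group on C6 and the aldehyde group on C9. The step has a -75.3 kcal/mol reaction energy at B3LYP-D3(BJ)/def2-SVP in the gas phase, in electronic energy, between the minima at the two ends of the path. It has a -81.4 kcal/mol reaction energy at ωB97M-V/def2-TZVP//B3LYP-D3(BJ)/def2-SVP in the gas phase, in electronic energy, between the minima at the two ends of the path.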